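`O=c1o[cH:2][cH:4][cH:9][cH:5]1.Cc1ccc([CH:7]=[CH2:3])cc1>>Cc1ccc([C@H:7]2[C@@H:5]3C(=O)O[C@@H:2]([CH:4]=[CH:9]3)[CH2:3]2)cc1`

`O=c1o[cH:2][cH:4][cH:9][cH:5]1.CS[CH:7]=[CH2:3]>>CS[C@H:7]1[C@@H:5]2C(=O)O[C@@H:2]([CH:4]=[CH:9]2)[CH2:3]1`

Each of the two reactions drawn here, read from left to right, is a Diels-Alder reaction of a 2-pyrone with an alkene.

Both members share one diene, the pyrone `O=c1[cH:5][cH:9][cH:4][cH:2]o1`: a six-membered ring of five carbons and one oxygen, with a carbonyl group on a carbon next to that oxygen. Its other four ring carbons run in the order C2, C4, C9, C5; C2 is bonded to the ring oxygen, C5 to the carbonyl carbon, and C4-C2 and C5-C9 are drawn as the double bonds. The partner in both members is an alkene joining C7 and C3, and C3 is an unsubstituted methylene end. In both members two bonds form, C5-C7 and C2-C3. In the same step C7-C3, C5-C9 and C4-C2 each drop to a single bond, and C9-C4 rises to a double bond. No bond breaks in either drawing, and the ring oxygen stays bonded to C2 and to the carbonyl carbon. The one group that differs stands on C7, an atom that gains a bond: the 4-methylphenyl member has a benzene ring there, carrying a methyl group para to the point of attachment, and the methylthio member has a sulfur atom carrying a methyl group. Each product is a bridged bicyclic lactone with C2 and C5 as bridgeheads. Three two-atom bridges link them: the ring oxygen with the carbonyl carbon, C4 with C9, and C3 with C7. The group stays on C7 in the products, `Cc1ccc([C@@H]2C[C@@H]3C=C[C@H]2C(=O)O3)cc1` for the 4-methylphenyl member and `CS[C@@H]1C[C@@H]2C=C[C@H]1C(=O)O2` for the methylthio member.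

No lower barrier is named where the two lie within 1.0 kcal/mol; both media are asked on one set of geometries, optimised in the gas phase; the numbers compared are electronic energies at B3LYP-D3(BJ)/def2-SVP; for either member a barrier is the height above the separated molecules.

In the gas phase the barrier is 13.3 kcal/mol for the 4-methylphenyl member and 12.8 kcal/mol for the methylthio member; at 0.5 kcal/mol apart the two are too close to call.

In a conductor-like polarizable continuum model of acetonitrile one finds a barrier of 13.3 kcal/mol for the 4-methylphenyl member and of 12.1 kcal/mol for the methylthio member, a gap of 1.2 kcal/mol with the methylthio member as the lower.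

Between the gas phase and the conductor-like model of acetonitrile the two barriers move by 0.0 kcal/mol (the 4-methylphenyl member) and -0.7 kcal/mol (the methylthio member); taken as the methylthio member's barrier less the 4-methylphenyl member's, the gap is -0.5 kcal/mol in the gas phase and -1.2 kcal/mol in the conductor-like model of acetonitrile, a move of 0.7 kcal/mol.

Among 178 counted pairs that 125 reactions of the class form, 0.6 kcal/mol is the median size of a barrier's move and 0.7 kcal/mol that of a gap's; eight of ten gaps move by 1.2 kcal/mol or less; of the 128 pairs whose gap is called in the gas phase, the order is kept in the conductor-like model of acetonitrile by 111, turned round by none and too close to call for 17; the count holds this pair too.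

For a further pair of this class, what the gap is in the gas phase serves as the estimate in the conductor-like model of acetonitrile, and 1.2 kcal/mol is what eight of ten keep within; a single barrier moves no further here than a gap: 0.6 kcal/mol in the median against 0.7 kcal/mol; how true the continuum model is lies outside these numbers.

With 0.7 kcal/mol, the move of this pair's gap lies within the 1.2 kcal/mol that eight of ten keep; the order of the two is too close to call in the gas phase and called in the conductor-like model of acetonitrile, with the methylthio member the lower.

How often such an estimate holds was counted on some computed cases of the class; for further cases it may hold less often.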